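The question: for the step `Cl[c:1]1o[cH:5][cH:2][cH:7]1.c1coc(C[CH:6]=[O:4])c1>>Cl[C@:1]12O[C@H:5]([CH:2]=[CH:7]1)[O:4][C@H:6]2Cc1ccco1`, how high is the barrier, and how far does that number differ from level to level?

Two new bonds have to be made, C1-C6 and C5-O4. In the ring of `Cl[c:1]1[cH:7][cH:2][cH:5]o1`, C1 carries the chlorine and C5 is the other carbon bonded to the ring oxygen, while C6 and O4 are the carbon and oxygen of the aldehyde group of `[O:4]=[CH:6]Cc1ccco1`. C6-O4 drops to a single bond, as do C1-C7 and C2-C5, and C7-C2 rises to a double bond. The ring oxygen stays bonded to C1 and C5 in the product `Cl[C@:1]12[CH:7]=[CH:2][C@H:5]([O:4][C@H:6]1Cc1ccco1)O2`. The second furan ring, joined through its methylene group to C6, is drawn alike on both sides. The step drawn here, read from left to right, is a hetero-Diels-Alder reaction of a diene with a heterodienophile. At the saddle point the reacting atoms form a ring of six atoms, and the transition state is exo.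

The saddle point and the minima on both sides were optimised at B3LYP-D3(BJ)/def2-SVP, and every other level in this answer is a single point on those geometries. What barrier does each level give, what reaction energy does it give, and how far does each single point stand from the geometry's own level? Here the level is B3LYP-D3(BJ)/def2-SVP in the gas phase, energies are told in electronic energy and a barrier is measured from the separated molecules, save where something else is named. Taking the levels one functional after another and one basis set after another, the barrier in electronic energy above the separated molecules in the gas phase, always with the saddle point and the minima on both sides as optimised at B3LYP-D3(BJ)/def2-SVP, comes to 22.5 kcal/mol at B3LYP-D3(BJ)/def2-SVP, 26.1 kcal/mol at B3LYP-D3(BJ)/def2-TZVP, 21.6 kcal/mol at M06-2X/6-31G(d), 25.5 kcal/mol at M06-2X/def2-TZVP, 21.9 kcal/mol at PBE0-D3(BJ)/def2-TZVP and 25.6 kcal/mol at ωB97X-D/6-311+G(d,p).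

Now the two sides of the step. The calculation assigns it a reaction energy of 2.7 kcal/mol at B3LYP-D3(BJ)/def2-SVP in the gas phase, in electronic energy, between the separate, relaxed molecules of the two sides and a reaction energy of 7.1 kcal/mol at B3LYP-D3(BJ)/def2-TZVP//B3LYP-D3(BJ)/def2-SVP in the gas phase, in electronic energy, between the separate, relaxed molecules of the two sides. The single points continue with a reaction energy of -4.7 kcal/mol at M06-2X/6-31G(d)//B3LYP-D3(BJ)/def2-SVP in the gas phase, in electronic energy, between the separate, relaxed molecules of the two sides and a reaction energy of 0.4 kcal/mol at M06-2X/def2-TZVP//B3LYP-D3(BJ)/def2-SVP in the gas phase, in electronic energy, between the separate, relaxed molecules of the two sides. Beside these stand a reaction energy of -1.6 kcal/mol at PBE0-D3(BJ)/def2-TZVP//B3LYP-D3(BJ)/def2-SVP in the gas phase, in electronic energy, between the separate, relaxed molecules of the two sides and a reaction energy of 0.5 kcal/mol at ωB97X-D/6-311+G(d,p)//B3LYP-D3(BJ)/def2-SVP in the gas phase, in electronic energy, between the separate, relaxed molecules of the two sides.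

That leaves the barrier at each single point, set against the geometry's own level, in the same order. To begin with, from B3LYP-D3(BJ)/def2-SVP to B3LYP-D3(BJ)/def2-TZVP//B3LYP-D3(BJ)/def2-SVP the barrier, counted from the separated molecules, rises by 3.6 kcal/mol; both barriers are in electronic energy in the gas phase. Next, from B3LYP-D3(BJ)/def2-SVP to M06-2X/6-31G(d)//B3LYP-D3(BJ)/def2-SVP the barrier, counted from the separated molecules, moves by 0.9 kcal/mol: the two values count as about the same; both barriers are in electronic energy in the gas phase. Then from B3LYP-D3(BJ)/def2-SVP to M06-2X/def2-TZVP//B3LYP-D3(BJ)/def2-SVP the barrier, counted from the separated molecules, rises by 3.0 kcal/mol; both barriers are in electronic energy in the gas phase. The fourth comparison is this: from B3LYP-D3(BJ)/def2-SVP to PBE0-D3(BJ)/def2-TZVP//B3LYP-D3(BJ)/def2-SVP the barrier, counted from the separated molecules, moves by 0.6 kcal/mol: the two values count as about the same; both barriers are in electronic energy in the gas phase. Finally, from B3LYP-D3(BJ)/def2-SVP to ωB97X-D/6-311+G(d,p)//B3LYP-D3(BJ)/def2-SVP the barrier, counted from the separated molecules, rises by 3.1 kcal/mol; both barriers are in electronic energy in the gas phase.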